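Read from the structures as drawn, a ring carbonyl, a methylene and a pyridine ring sit at the reacting atoms of `O=[C:3]1[CH2:1][CH:6]=[C:9]1c1ccccn1>>O=[C:3]=[C:9](c1ccccn1)[CH:6]=[CH2:1]`. The step drawn here, read from left to right, is an electrocyclic ring opening of a cyclobutenone to a vinylketene. The reactant, `O=[C:3]1[CH2:1][CH:6]=[C:9]1c1ccccn1`, holds a four-membered ring built from C3, C1, C6 and C9. C3 is the carbonyl carbon: it carries the oxygen outside the ring by a double bond and is bonded within the ring to C1 and C9. C1 is the methylene carbon of the ring, with two hydrogens, and it links C3 to C6. C6 bears one hydrogen and is joined to C9 by the double bond of the ring. C9 bears no hydrogen; its substituent is the pyridine ring, attached through the carbon next to the pyridine nitrogen, and that nitrogen stands two bonds away from C9. The pyridine ring is the one substituent on the four-membered ring besides the carbonyl oxygen. The bond C3-C1 breaks, and the four-membered ring opens with it. C3-C9 rises to a double bond, and C9-C6 drops to a single bond. C6-C1 rises to a double bond. The carbon-oxygen double bond at C3 is drawn alike on both sides, and none of the bonds of the pyridine ring is among those that change. In the product, `O=[C:3]=[C:9](c1ccccn1)[CH:6]=[CH2:1]`, C3 bears two double bonds, one to its oxygen and one to C9, and C1 is a terminal methylene end on C6, with the pyridine ring still on C9. Barriers from the reactant at its lowest located minimum, in electronic energy, in the gas phase, on geometries optimised at B3LYP-D3(BJ)/def2-SVP. -1.7 kcal/mol: by so much this step's barrier moves from B3LYP-D3(BJ)/def2-SVP, 25.8 kcal/mol, to B3LYP-D3(BJ)/def2-TZVP, 24.1 kcal/mol. Among the 578 steps of its class computed alike the median move is -1.3 kcal/mol; between -2.1 kcal/mol and -0.7 kcal/mol lie eight of ten: this step lies inside that span. What to allow for on a next step of this class computed alike: 0.8 kcal/mol around the barrier at B3LYP-D3(BJ)/def2-SVP with the class's median added, as in eight of ten or more of these steps. For this step the sum is 24.5 kcal/mol and the barrier at B3LYP-D3(BJ)/def2-TZVP 24.1 kcal/mol: 0.4 kcal/mol apart, within the allowance.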